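Start with your first look at the structures: `CC[C@H:1](C[Si](C)(C)C)[C:6](=O)[N:9]=[N+:2]=[N-:4]>>CC[C@H:1](C[Si](C)(C)C)[N:9]=[C:6]=O.[N:2]#[N:4]`. The step drawn here, read from left to right, is a Curtius rearrangement. The forecaster's first thought was that the loss of dinitrogen and the shift of C1 from C6 to N9 would happen in a single transition state.

What can you read off the drawing yourself? C1 carries an ethyl group, a trimethylsilylmethyl group and a hydrogen, and it is joined to C6, the carbonyl carbon. C6 is joined to N9, and N9, N2 and N4 make up the azide chain. On the right, C1 sits on N9, N9 is bound to C6, and C6 keeps its oxygen, while N2 and N4 leave as dinitrogen. So C1-C6 breaks, N9-N2 breaks, C1-N9 forms, C6-N9 rises to a double bond, and N2-N4 rises to a triple bond.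

Now put yourself in the forecaster's seat. How high might the barrier be? The forecaster reasoned that a secondary carbon like C1 would migrate readily. It reasoned that some positive character would gather on the bridging carbon and that alkyl substitution would stabilise it. The forecaster argued that the carbon-silicon bond beta to C1 would donate into that electron-poor centre. That donation should bring the barrier below that of a plain secondary acyl azide.

And the geometry? The forecaster reasoned that N9-N2, near a double bond at the start, would have to stretch before the migration had got far. It pictured C1-N9 as partly made, with C1 bridging C6 and N9. The forecaster concluded that moderately stretched breaking bonds and a partly made forming bond would mean a central transition state.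

Now turn to the calculation. It locates a transition state with a single imaginary frequency of 565i cm-1. The path has a single stage.

Take the nitrogen bond that breaks, with N9-N2 measuring 1.24 Å at the reactant end of the path and N9-N2 measuring 1.77 Å at the transition state. The forecast of 1.70 Å for N9-N2 was 0.07 Å too short, which counts as a hit.

And the new bond? The optimised structure has C1-N9 measuring 2.21 Å, beside C1-N9 measuring 1.45 Å at the product end of the path. The blind forecast of 2.05 Å for C1-N9 at the transition state was 0.16 Å too short.

Then there is the old link from C1 to C6, with C1-C6 measuring 1.52 Å at the reactant end of the path and C1-C6 measuring 1.60 Å at the transition state.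

Lengths alone leave you with a question of progress. Bond orders are Wiberg bond orders in the IAO basis and charges are IAO charges, at B3LYP-D3(BJ)/def2-SVP. So how far has each bond come? The transition state carries an N9-N2 bond order of 0.50 at the transition state, a C1-C6 bond order of 0.77 and a C1-N9 bond order of 0.15. Alongside these stand a C6-N9 bond order of 1.44 and an N2-N4 bond order of 2.86. N9-N2 has made 65% of its change in bond order. C1-C6 has made 20% of its change in bond order, and C1-N9 has made 14% of its change in bond order. On average the three forming and breaking bonds stand at 33% of their change in bond order. The blind forecast that the transition state would be central does not hold: the transition state is early.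

Which bond is out in front? At the transition state, N9-N2 is further along than C1-N9, and at the transition state, C1-C6 is less advanced than N9-N2. Along the reaction coordinate, the picture reads the same way: along the path N9-N2 changes before C1-N9, and along the path N9-N2 changes before C1-C6. What does the motion over the saddle look like? Of the stretching of the three forming and breaking bonds in the imaginary mode, N9-N2 makes up 76%. For the new bond, of the stretching of the three forming and breaking bonds in the imaginary mode, C1-N9 makes up 19%.

That leaves the energies. The level is ωB97M-V/def2-TZVP//B3LYP-D3(BJ)/def2-SVP in the gas phase and the energies are given in free energy (low modes after Grimme, 1 M), unless something else is named; a barrier is counted from the minimum at the reactant end of the path. Where does the path end? The step comes out with a -59.7 kcal/mol reaction energy in free energy (low modes after Grimme, 1 M) between the minima at the two ends of the path at ωB97M-V/def2-TZVP//B3LYP-D3(BJ)/def2-SVP in the gas phase.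

And how high is the climb on the way there? Keeping the structures of the saddle point and of the minima on both sides as B3LYP-D3(BJ)/def2-SVP gave them, the barrier in free energy (low modes after Grimme, 1 M) above the minimum at the reactant end of the path in the gas phase is 29.9 kcal/mol at B3LYP-D3(BJ)/def2-SVP, 24.9 kcal/mol at B3LYP-D3(BJ)/def2-TZVP, 26.4 kcal/mol at ωB97X-D/6-311+G(d,p), 32.8 kcal/mol at ωB97X-D/def2-SVP and 22.5 kcal/mol at ωB97M-V/def2-TZVP. The blind forecast of 25.0 kcal/mol for the barrier in free energy (low modes after Grimme, 1 M) above the minimum at the reactant end of the path at ωB97M-V/def2-TZVP//B3LYP-D3(BJ)/def2-SVP in the gas phase was 2.5 kcal/mol too high.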